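`O=c1o[cH:2][cH:8][cH:1][cH:5]1.CC[C:6](C(=O)OC)=[CH2:7]`

Two new bonds have to be made, C5-C7 and C2-C6, in `O=c1o[cH:2][cH:8][cH:1][cH:5]1.CC[C:6](C(=O)OC)=[CH2:7]>>CC[C@@:6]1(C(=O)OC)[C@H:2]2OC(=O)[C@H:5]([CH:1]=[CH:8]2)[CH2:7]1`. No bond is drawn as broken. Instead the double bonds shift: C8-C2 and C5-C1 drop to single bonds, C1-C8 rises to a double bond, and C7-C6 drops to a single bond. The step drawn here, read from left to right, is a Diels-Alder reaction of a 2-pyrone with an alkene.

In the ring of the pyrone, C2 carries the ring oxygen and C5 stands next to the carbonyl carbon. In the alkene, C6 bears the ethyl group and the ester group, while C7 is the methylene end. So C7 joins the carbon beside the carbonyl, and C6 joins the carbon beside the ring oxygen. Between C2 and C5 the product then holds three bridges of two atoms each: the ring oxygen with the carbonyl carbon, C8 with C1, and C6 with C7.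

How high is the saddle point between these structures? From which starting point is that height counted, and how far does the number move when the same geometries are taken to other levels or placed in a continuum? One saddle point can carry several correct numbers.

Unless something else is named, an energy here is an electronic energy at ωB97M-V/def2-TZVP on geometries from B3LYP-D3(BJ)/def2-SVP in the gas phase, and a barrier is counted from the separated molecules. For this step the calculation arrives at a 16.8 kcal/mol barrier in electronic energy above the separated molecules at ωB97M-V/def2-TZVP//B3LYP-D3(BJ)/def2-SVP in the gas phase.

The separated molecules are one starting point. The two partners also form a complex, the minimum at the reactant end of the path. Counted from there, the same saddle point carries a 23.0 kcal/mol barrier in electronic energy above the complex of the two partners at ωB97M-V/def2-TZVP//B3LYP-D3(BJ)/def2-SVP in the gas phase.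

The distance between the two zeros is a quantity of its own. Counted from the complex of the two partners the barrier in electronic energy at B3LYP-D3(BJ)/def2-SVP in the gas phase is 8.5 kcal/mol higher than counted from the separated molecules. Keep basis-set superposition in mind: with a double-zeta basis, partners that sit close use each other's basis functions, so the complex and the saddle point both come out a few kcal/mol too low relative to the separated molecules.

Now the zero stays with the separated molecules and the method of the single-point energies changes. In the calculation, on the geometries optimised at B3LYP-D3(BJ)/def2-SVP, the saddle point's and those of the minima on both sides, the barrier in electronic energy above the separated molecules in the gas phase comes to 12.2 kcal/mol at B3LYP-D3(BJ)/def2-SVP, 14.3 kcal/mol at M06-2X/6-311+G(d,p), 17.6 kcal/mol at ωB97X-D/6-311+G(d,p) and 16.8 kcal/mol at ωB97M-V/def2-TZVP. Each shift can also be stated on its own: set against B3LYP-D3(BJ)/def2-SVP, M06-2X/6-311+G(d,p)//B3LYP-D3(BJ)/def2-SVP raises the barrier, counted from the separated molecules, by 2.1 kcal/mol, both in electronic energy in the gas phase, and set against B3LYP-D3(BJ)/def2-SVP, ωB97X-D/6-311+G(d,p)//B3LYP-D3(BJ)/def2-SVP raises the barrier, counted from the separated molecules, by 5.4 kcal/mol, both in electronic energy in the gas phase.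

Continuum media come last. Going from the gas phase to the SMD (solvation model based on density) continuum model of acetonitrile at B3LYP-D3(BJ)/def2-SVP, in electronic energy, moves the barrier, counted from the separated molecules, by 0.5 kcal/mol, which counts as about the same. For the other medium, going from the gas phase to a conductor-like polarizable continuum model of toluene at B3LYP-D3(BJ)/def2-SVP, in electronic energy, moves the barrier, counted from the separated molecules, by 0.5 kcal/mol, which counts as about the same, and going from the gas phase to the SMD (solvation model based on density) continuum model of toluene at B3LYP-D3(BJ)/def2-SVP, in electronic energy, moves the barrier, counted from the separated molecules, by 0.6 kcal/mol, which counts as about the same.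

Where does the step lead? Its end is the bridged product. The path closes with a reaction energy in electronic energy between the minima at the two ends of the path at ωB97M-V/def2-TZVP//B3LYP-D3(BJ)/def2-SVP in the gas phase that comes to -23.9 kcal/mol. The geometry's own method has a reaction energy in electronic energy between the minima at the two ends of the path at B3LYP-D3(BJ)/def2-SVP in the gas phase that comes to -16.2 kcal/mol.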